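What happens to the bicyclic lactone in `COC(=O)[C:9]1=[CH:5][C@@H:1]2C[C@@](C)(F)[C@H:7]1[O:8][C:3]2=O>>COC(=O)[C:9]1=[CH:7][C@](C)(F)C[CH:1]=[CH:5]1.O=[C:3]=[O:8]`, and how far along its path does the saddle point lie?

Start with the bonds that have to go: two bonds break, C1-C3 and C7-O8, and no bond forms between atoms that were apart. The step drawn here, read from left to right, is a retro-Diels-Alder loss of carbon dioxide from the bicyclic adduct of a 2-pyrone and an alkene.

Now take the reactant atom by atom. C1 and C7 are the two bridgehead carbons of the bicycle, and three links, each of two atoms, run between them. One link is the lactone: C3 is the carbonyl carbon, bonded to C1, and O8 is the ring oxygen, bonded to C3 and C7. The second link is the alkene, with C5 bonded to C1, C9 bonded to C7, and a double bond between C5 and C9. The third link is a methylene group bonded to C1 and a quaternary carbon bonded to C7. Leave the lactone link out of the count, and C1, C5, C9, C7 and the two carbons of the third link make a six-membered carbocycle. That ring stays in the product.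

Next, look at what sits on or beside these atoms. C9 carries the methyl ester group and no hydrogen, while C5 carries one hydrogen. C1 carries one hydrogen and has the methylene group as its neighbour. C7 also carries one hydrogen, and its neighbour is the quaternary carbon, which bears a fluorine and a methyl group.

Now follow the electrons' bookkeeping through the drawn structures. With C1-C3 and C7-O8 broken, C3 and O8 leave as carbon dioxide, and O8-C3 rises to a double bond. In the carbocycle, C1-C5 rises to a double bond, C9-C7 rises to a double bond, and C5-C9 drops to a single bond. The product ring is a cyclohexadiene. Its two double bonds, C1-C5 and C9-C7, are joined through C5-C9, the carbon that bears the ester group. The quaternary carbon with its fluorine and methyl group is now bonded to the alkene carbon C7, and the methylene group is bonded to the alkene carbon C1.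

Counted from the minimum at the reactant end of the path, the energies are electronic, at B3LYP-D3(BJ)/def2-SVP in the gas phase; how far a bond has come is measured by the share made of its change in Wiberg bond order from end to end of the path. 33.0 kcal/mol up to the saddle point, -9.1 kcal/mol from end to end of the path. At the saddle point C1-C3 measures 1.86 Å (bond order 0.52) and C7-O8 measures 2.10 Å (bond order 0.31). The 246 steps of its class, computed alike, have a median of 54% for how far the two breaking bonds have come at the saddle point, and eight of ten lie between 53% and 55%; here it is 55% on the mean: this step lies at the upper edge of that span, within a point of its end. Cut in two at their median reaction energy, -9.5 kcal/mol, these steps stand so: the more downhill half has its saddle points at a median of 54%, the other half at 54%: within a point of each other: in this class the two halves do not part; this step is of the less downhill half. Three classes computed alike, in the order of their median reaction energies, each with that median and with the median of how far the bonds have come at its saddle points: a gas-phase shift of a hydrogen from oxygen to silicon within the Lewis adduct of a silylene with a single water or alcohol molecule, the second half of the insertion into the O-H bond, 101 steps: -55.2 kcal/mol, 60%; this step's class, 246 steps: -9.5 kcal/mol, 54%; a five-centre loss of nitrous acid from a nitroalkane, 46 steps: +17.8 kcal/mol, 61%. In 0 of every 100 steps of this step's class the bond that stands in C1-C3's place is further along at the saddle point than the one in C7-O8's, in 100 the other way round; in 0 the two are level or no call can be made; in this step C7-O8 is the further along. On a next step of this step's class allow for one point to either side of the class's median: eight of ten or more of its steps lie within that.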